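I start with the drawn groups. The first molecule is `C[N-:6][N+:9]#[C:8]C(F)(F)F`. A methyl group sits on N6. A trifluoromethyl group sits on C8. N9 stands between those two atoms, bonded to both, with the negative formal charge on N6 and the positive one on N9. The second molecule is `CC(=O)OCC[C:7]#[CH:4]`. C4 carries a hydrogen. C7 carries a two-carbon chain that ends at the oxygen of the ester group.

The reacting ends are C8 and N6 in the first molecule, C4 and C7 in the second. I see two ways to join them, and I write both down. One way pairs C8 with C7 and N6 with C4: `C[N-:6][N+:9]#[C:8]C(F)(F)F.CC(=O)OCC[C:7]#[CH:4]>>CC(=O)OCC[c:7]1[c:8](C(F)(F)F)[n:9][n:6](C)[cH:4]1`. Two bonds form here, C8-C7 and N6-C4. C7 is the substituted carbon of the alkyne, and here it meets a carbon. This is the substituted carbon at carbon path. Its product, drawn plainly, is `CC(=O)OCCc1cn(C)nc1C(F)(F)F`. The chain and the trifluoromethyl group stand on neighbouring ring carbons there.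

The other way pairs C8 with C4 and N6 with C7: `C[N-:6][N+:9]#[C:8]C(F)(F)F.CC(=O)OCC[C:7]#[CH:4]>>CC(=O)OCC[c:7]1[n:6](C)[n:9][c:8](C(F)(F)F)[cH:4]1`. Two bonds form here as well, C8-C4 and N6-C7. C7 now meets a nitrogen. This is the substituted carbon at nitrogen path. Its product, drawn plainly, is `CC(=O)OCCc1cc(C(F)(F)F)nn1C`. The chain now stands on the ring carbon beside the methyl-bearing nitrogen, and C4 lies between the two substituted ring carbons. Either way a five-membered ring closes, and it holds C4, C7, C8, N6 and N9.

Which pairing comes with the lower barrier? Before any number, I set down what a forecaster expected from these structures. The forecaster reasoned that the trifluoromethyl group would make the dipole electron-poor. It reasoned that the empty orbital of the dipole and the filled orbital of the alkyne would dominate. The forecaster thought that the empty orbital would be concentrated on C8. It thought that the filled orbital would be largest on C4, and that the chain would push density toward the far carbon. The forecaster reasoned that matching those two large coefficients would bond C8 to C4. It expected the trifluoromethyl group and the ester-bearing chain to approach each other head-on on the substituted carbon at carbon path. It expected each substituent on the rival path to face only a hydrogen or a small methyl. The forecaster argued that both effects would point the same way. The forecaster expected that the substituted carbon at nitrogen path would have the lower barrier. It guessed a size for the gap between the two barriers.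

Now the energies. Read every energy as electronic energy at ωB97M-V/def2-TZVP on geometries from B3LYP-D3(BJ)/def2-SVP in the gas phase unless the sentence names something else, and every barrier as measured from the separated molecules. The blind forecast that the substituted carbon at nitrogen path would have the lower barrier holds: the barrier in electronic energy above the separated molecules at ωB97M-V/def2-TZVP//B3LYP-D3(BJ)/def2-SVP in the gas phase on the substituted carbon at nitrogen path, 6.3 kcal/mol, is lower than that on the substituted carbon at carbon path, 7.5 kcal/mol. On the size of the gap, the blind forecast of 2.5 kcal/mol for the gap by which the substituted carbon at nitrogen path would lie below the other, both barriers taken in electronic energy above the separated molecules at ωB97M-V/def2-TZVP//B3LYP-D3(BJ)/def2-SVP in the gas phase, came out 1.3 kcal/mol too large, which counts as a hit. The substituted carbon at nitrogen path is favoured over the substituted carbon at carbon path, of the paths computed, and the barrier in electronic energy above the separated molecules at ωB97M-V/def2-TZVP//B3LYP-D3(BJ)/def2-SVP in the gas phase of the substituted carbon at carbon path lies 1.2 kcal/mol above that of the substituted carbon at nitrogen path.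

I turn to the saddle points. The reacting atoms form a ring of five atoms at each transition state. I take the substituted carbon at carbon path first. Its saddle point shows 2.33 Å for C8-C7 and 2.38 Å for N6-C4 at the transition state of the substituted carbon at carbon path. For the progress of each bond, the bond orders are of Wiberg's kind, in the IAO basis, at B3LYP-D3(BJ)/def2-SVP. C8-C7 has made 18% of its change in bond order at the transition state of the substituted carbon at carbon path, and N6-C4 has made 17% of its change in bond order. C8-C7 and N6-C4 are about equally far along at the transition state of the substituted carbon at carbon path.

Now the substituted carbon at nitrogen path. Its saddle point shows 2.21 Å for C8-C4 and 2.67 Å for N6-C7 at the transition state of the substituted carbon at nitrogen path. C8-C4 has made 19% of its change in bond order, and N6-C7 has made 11% of its change in bond order.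

Where on the way to the rings do the two saddle points stand? The transition state is early in both paths.

Next I go to the far end of each path, the two finished rings. The reaction energy in electronic energy between the separate, relaxed molecules of the two sides at ωB97M-V/def2-TZVP//B3LYP-D3(BJ)/def2-SVP in the gas phase on the substituted carbon at nitrogen path, -120.2 kcal/mol, is lower than that on the substituted carbon at carbon path, -117.7 kcal/mol.

One last look at the two barriers. The barrier in electronic energy above the separated molecules at B3LYP-D3(BJ)/def2-SVP in the gas phase on the substituted carbon at nitrogen path, 0.7 kcal/mol, and that on the substituted carbon at carbon path, 1.3 kcal/mol, are about the same.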